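Student: How high is the barrier for splitting this reactant into acetic acid and the cumulene, and what does the saddle point look like?

Tutor: Let us take it the way a forecaster did who saw only the drawn structures. On first seeing them, the forecaster thought of a tight ring of four reacting atoms. It reasoned that the oxygen would have to swing from one carbon to a carbon two bonds away, and it expected the barrier to be high for that reason. The forecaster argued that the groups would help somewhat. The acetyl carbon should be a receptive place for the incoming oxygen, and the forecaster pictured the enol double bond and the imine nitrogen as assisting the departure of the oxygen. The forecaster judged that this help would not remove the cost of the tight ring. On the geometry, it expected both breaking bonds to be clearly stretched but not lost. The forecaster thought that the cumulene product would be high in energy, so it expected a transition state near the middle, with neither cleavage far beyond the other.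

Now the structures themselves. The reactant is `[H]/N=[C:9](\[C:3](C)=O)[C:2](=C)[OH:4]`. In it, C9 carries the imine nitrogen, the acetyl carbon C3 and the enol carbon C2, and C2 carries the hydroxyl oxygen O4. The products are `C[C:3](=O)[OH:4]` and `C=[C:2]=[C:9]=N`. Setting the two sides next to each other, C3-O4 forms, C9-C3 breaks and C2-O4 breaks. The four atoms C3, C9, C2 and O4 make up the ring at the saddle point.

For the geometry of that ring, the calculation gives 1.58 Å for C3-O4 and 1.74 Å for C9-C3 and 2.11 Å for C2-O4 at the transition state. To judge how much bonding those distances carry, we need a convention: bond orders are Wiberg bond orders in the IAO basis and charges are IAO charges, at B3LYP-D3(BJ)/def2-SVP on the data set's geometries. On that scale the calculation finds C3-O4 with a bond order of 0.68 at the transition state, and C9-C3 with a bond order of 0.59. Of the two breaking bonds, the bond order of C2-O4 at the transition state, 0.26, is smaller than that of C9-C3, 0.59. The bond that stays inside the cumulene fragment appears as C9-C2 with a bond order of 1.30 at the transition state. Expressed as shares of the whole change: C3-O4 has made 62% of its change in bond order, and C9-C3 has made 37% of its change in bond order. For the carbon-oxygen bond of the enol, C2-O4 has made 76% of its change in bond order. The two cleavages are thus less evenly advanced than the forecaster expected, with C2-O4 ahead of C9-C3. As an average, the three forming and breaking bonds have made 58% of their change in bond order on average. The charges in the ring come out as 0.44 e on C3 and -0.56 e on O4.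

Your question about height needs a convention too: barriers are counted from the reactant as the data set optimised it on its own; unless something else is named they are given in electronic energy, in the gas phase, at B3LYP-D3/TZVP. The saddle point and the energies, at B3LYP-D3/TZVP, come from the RGD1 data set, which assigned the saddle point to this reaction with a trained classifier and reports no path followed from it at a DFT level; ours, on the data set's geometries, are the bond orders and charges, at B3LYP-D3(BJ)/def2-SVP. With that said, the calculation gives a barrier in electronic energy at B3LYP-D3/TZVP in the gas phase (above the reactant as the data set optimised it on its own) that comes to 82.0 kcal/mol. Between the two sides it gives a reaction energy of 29.5 kcal/mol in electronic energy at B3LYP-D3/TZVP in the gas phase (between the molecules of the two sides, each as the data set optimised it on its own). For the back reaction, acetic acid adding to the cumulene, it gives a reverse barrier in electronic energy at B3LYP-D3/TZVP in the gas phase (above the separate products, each as the data set optimised it on its own) that comes to 52.6 kcal/mol.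

That leaves the forecast, item by item. On the barrier: the blind forecast of 52.0 kcal/mol for the barrier in electronic energy at B3LYP-D3/TZVP in the gas phase (above the reactant as the data set optimised it on its own) was 30.0 kcal/mol too low. On the carbon-carbon bond that breaks: the blind forecast of 2.05 Å for C9-C3 at the transition state was 0.31 Å too long. On the carbon-oxygen bond that breaks: the forecast of 1.95 Å for C2-O4 was 0.16 Å too short. On the position of the saddle point: the blind forecast that the transition state would be central holds: the transition state is central.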